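Two bonds have to be made in `C/[N+:2]([O-:6])=[CH:4]/c1cccc(Cl)c1.C1CC1[C:7]#[CH:5]>>C[N:2]1[O:6][CH:5]=[C:7](C2CC2)[C@@H:4]1c1cccc(Cl)c1`: C4-C7 and O6-C5. No pair of atoms comes apart in the drawing, though two bonds lose order: C4-N2 drops to a single bond and C7-C5 drops to a double bond. In the left-hand molecule N2 carries the methyl group and a formal positive charge, O6 carries a formal negative charge, and C4 carries the chlorophenyl ring and one hydrogen. In the alkyne C7 carries the cyclopropyl group and C5 carries the terminal hydrogen. The labels pair C4 with the substituted alkyne carbon C7 and O6 with the terminal carbon C5. The left-hand molecule brings three atoms to the new ring, N2, O6 and C4, and the alkyne brings two, C5 and C7. In the product these five atoms form a ring in which N2 and O6 stay joined, C5 and C7 share a double bond, and C4 is a stereocentre bearing the chlorophenyl ring. The formal charges on N2 and O6 are gone there.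

The step drawn here, read from left to right, is a 1,3-dipolar cycloaddition of a nitrone to an alkyne.

From here on the numbers come from the calculation. Unless something else is named, an energy here is an electronic energy at B3LYP-D3(BJ)/def2-SVP in the gas phase and a barrier is counted from the complex of the two partners. For the bonds, the bond orders are of Wiberg's kind, in the IAO basis and the charges are IAO charges.

Where on the path does the transition state lie? The transition state comes at 42% of the stretch of the path in which the bonds change. The atoms to watch are the pairs C4, C7 and O6, C5: at 42% of the stretch of the path in which the bonds change, the electronic energy at B3LYP-D3(BJ)/def2-SVP in the gas phase is 20.1 kcal/mol above the complex of the two partners, with C4-C7 at 2.22 Å (bond order 0.32), O6-C5 at 2.02 Å (0.37). The step has a barrier that comes to 20.1 kcal/mol above the complex of the two partners, in electronic energy at B3LYP-D3(BJ)/def2-SVP in the gas phase. Beside it stands a barrier that comes to 22.4 kcal/mol above the complex of the two partners, in electronic energy at ωB97M-V/def2-TZVP//B3LYP-D3(BJ)/def2-SVP in the gas phase.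

How far have C4-C7 and O6-C5 come at this transition state? Early or late is judged here by the bond orders: on average the two forming bonds have come 34% of their way at the transition state (early under 40%, late over 60%), which makes it early; the place on the way, in per cent of the stretch, is a second measure. Do C4-C7 and O6-C5 change together or one after the other? Along the path C4-C7 and O6-C5 change together. C4-C7 has made half of its change by 53% of the stretch of the path in which the bonds change, and O6-C5 has made half of its change by 54% of that stretch. Along the path the bonds change in one stage.

The bonds to read at the next point are again C4-C7 and O6-C5: at 76% of the stretch of the path in which the bonds change, the electronic energy at B3LYP-D3(BJ)/def2-SVP in the gas phase is 1.3 kcal/mol below the complex of the two partners, with C4-C7 at 1.83 Å (bond order 0.76), O6-C5 at 1.66 Å (0.82). From the point at 76% of that stretch the energy has 34.1 kcal/mol yet to fall to the minimum at the product end of the path. The step has a reaction energy of -35.4 kcal/mol between the minima at the two ends of the path, in electronic energy at B3LYP-D3(BJ)/def2-SVP in the gas phase.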